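How high is the barrier of the step `C[C:5]1([NH:8][N:2]=[C:6](N)N)C[CH2:4]1>>C[C-:5]1C[CH2:4][C:6](N)(N)[N:2]=[NH+:8]1`, and what does its transition state look like?

On seeing the structures, the forecaster thought of a ring expansion in which C4 would leave C5 and attach to C6. The drawings settle the bookkeeping. The reactant holds a three-membered carbocycle with a methyl group, and its side chain runs through two nitrogens to a carbon with two amino groups. The product holds a six-membered ring with two nitrogens in it. C4-C6 forms and C5-C4 breaks, while C6-N2 drops to a single bond and N2-N8 rises to a double bond. Formally the product carries a negative charge on C5 and a positive charge on N8, and the two amino groups now stand on a carbon with four single bonds.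

The forecaster pictured the shift as the migration of an alkyl group across the carbon-nitrogen-nitrogen-carbon framework, with C4 travelling the whole length of the chain. The forecaster reasoned that the electrons of the breaking bond would stay on C5 and that N8 would take up the positive charge. It argued, mistakenly, that nothing would stabilise this separation of charge (the product is an azomethine imine, in which resonance shares the negative charge between C5 and N2). The separation would be largely developed by the time C4 came within bonding distance of C6. The forecaster concluded that the transition state would be late. The forecaster judged that the barrier would have to pay for the separation of charge and add the cost of a carbon bridging two sites at the ends of the chain. C4-C6 should still be noticeably stretched at the transition state compared with a normal single bond. C5-C4 should be beyond bonding range but should stay incompletely severed, since the lone pair on C5 would only be released as C4 departed.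

For the energies, barriers are counted from the minimum at the reactant end of the path; unless something else is named they are given in electronic energy, in the gas phase, at ωB97M-V/def2-TZVP//B3LYP-D3(BJ)/def2-SVP. The step as a whole comes with a reaction energy in electronic energy between the minima at the two ends of the path at ωB97M-V/def2-TZVP//B3LYP-D3(BJ)/def2-SVP in the gas phase that comes to -0.5 kcal/mol. The climb comes out as a barrier of 55.2 kcal/mol in electronic energy above the minimum at the reactant end of the path at ωB97M-V/def2-TZVP//B3LYP-D3(BJ)/def2-SVP in the gas phase. The blind forecast of 62.0 kcal/mol for the barrier in electronic energy above the minimum at the reactant end of the path at ωB97M-V/def2-TZVP//B3LYP-D3(BJ)/def2-SVP in the gas phase came out 6.8 kcal/mol too high.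

The bond that breaks is the next question. The optimised structures have C5-C4 at 1.52 Å at the reactant end of the path and C5-C4 at 2.31 Å at the transition state. The forecast of 2.30 Å for C5-C4 came out 0.01 Å too short, which counts as a hit.

Then comes the bond that forms. The product structure has C4-C6 at 1.55 Å at the product end of the path, and the saddle point has C4-C6 at 2.40 Å at the transition state. The forecast of 1.95 Å for C4-C6 came out 0.45 Å too short. Side by side, C5-C4 at the transition state, 2.31 Å, is shorter than C4-C6, 2.40 Å.

How far has each bond come at the saddle point? For this question, the charges are IAO charges and the bond orders are of Wiberg's kind, in the IAO basis, at B3LYP-D3(BJ)/def2-SVP. The calculation finds C5-C4 with a bond order of 0.20 at the transition state and C4-C6 with a bond order of 0.31. C6-N2 is drawn double in the reactant and single in the product, and C5-N8 is drawn single on both sides. Beside the first pair stand C5-N8 with a bond order of 1.51 at the transition state and C6-N2 with a bond order of 1.41. The path runs in one stage. C5-C4 has covered 80% of the way to its product bond order at the transition state, while C4-C6 has covered 32% of the way to its product bond order. At the transition state, C5-C4 is further along than C4-C6. On average the two forming and breaking bonds stand at 56% of their change in bond order at the transition state. The blind forecast that the transition state would be late does not hold: the saddle point is central.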